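`Cc1[nH][c:2](O)[cH:5][n:6]1`

Notes to self on a hydrogen shift in a methyl hydroxy imidazole. The forecaster thought of it at once as a migration of H5 between two neighbouring ring carbons. The reactant is `Cc1[nH][c:2](O)[cH:5][n:6]1` and the product is `CC1=[N+:6]=[C-:5][C@H:2](O)N1`. As drawn, C5-H5 breaks and C2-H5 forms. C2 carries the hydroxyl group and ends with four single bonds. C5 ends without a hydrogen and with a formal negative charge, next to a formally positive N6. The three reacting atoms H5, C2 and C5 make a ring of three at the transition state.

Now the reasoning from the structures alone. The forecaster reasoned that the product gives up the cyclic delocalisation of the ring. It thought that the carbon left without its hydrogen would get only partial help from the neighbouring nitrogen. The hydroxyl group was expected to do nothing useful once its carbon is saturated, and the methyl group was expected to be a spectator. The forecaster concluded that the product should lie high above the reactant. The way back from the product should need almost no push, so the forward barrier was expected to sit only slightly above the product. The forecaster argued that a hydrogen bridging two carbons would be poorly bonded to both, which should add to the cost. The forecaster inferred that the transition state should look like the product. The new bond to the hydroxyl carbon was expected to be a bit above a normal length for such a bond, while the old bond was expected to be stretched but still holding.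

On to the calculation, geometry before energy. H5 starts with a C5-H5 distance of 1.09 Å at the reactant end of the path. The saddle point shows C2-H5 at 1.23 Å and C5-H5 at 1.49 Å at the transition state. H5 ends with a C2-H5 distance of 1.11 Å at the product end of the path. For what comes next, bond orders are Wiberg bond orders in the IAO basis and charges are IAO charges, at B3LYP-D3(BJ)/def2-SVP. The calculation gives C2-H5 with a bond order of 0.58 at the transition state and C5-H5 with a bond order of 0.30. The ring bonds beside them come out as C5-C2 with a bond order of 1.16 and N6-C5 with a bond order of 1.27. As a measure of progress, the two forming and breaking bonds have made 67% of their change in bond order on average. On the pair itself, C5-H5 and C2-H5 are about equally far along at the transition state. As for the course of the path, the path has a single stage.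

Now the energies. Convention for these notes: the level is ωB97M-V/def2-TZVP//B3LYP-D3(BJ)/def2-SVP in the gas phase and the energies are given in electronic energy, unless something else is named; a barrier is counted from the minimum at the reactant end of the path. The calculation gives a barrier of 73.7 kcal/mol in electronic energy above the minimum at the reactant end of the path at ωB97M-V/def2-TZVP//B3LYP-D3(BJ)/def2-SVP in the gas phase. The step itself comes with a reaction energy of 63.5 kcal/mol in electronic energy between the minima at the two ends of the path at ωB97M-V/def2-TZVP//B3LYP-D3(BJ)/def2-SVP in the gas phase. At this level the saddle point lies further above the product than the forecaster expected. As a check across methods, on this one geometry the barrier in electronic energy above the minimum at the reactant end of the path in the gas phase comes to 78.9 kcal/mol at B3LYP-D3(BJ)/def2-SVP, 76.4 kcal/mol at M06-2X/def2-TZVP and 73.7 kcal/mol at ωB97M-V/def2-TZVP.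

Guess by guess. On the height of the climb, the blind forecast of 68.0 kcal/mol for the barrier in electronic energy above the minimum at the reactant end of the path at ωB97M-V/def2-TZVP//B3LYP-D3(BJ)/def2-SVP in the gas phase came out 5.7 kcal/mol too low. On where the saddle point lies, the blind forecast that the transition state would be late holds: the saddle point is late. On the bond to the hydroxyl carbon, the blind forecast of 1.30 Å for C2-H5 at the transition state came out 0.07 Å too long, which counts as a hit. On the bond that H5 leaves, the forecast of 1.42 Å for C5-H5 came out 0.07 Å too short, which counts as a hit.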